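Notes to self on what "the barrier" means for `CO/[CH:7]=[CH:8]/[CH:1]=[CH2:9].O=C/[CH:4]=[CH:2]/C(F)(F)F>>CO[C@@H:7]1[CH:8]=[CH:1][CH2:9][C@H:2](C(F)(F)F)[C@H:4]1C=O`.

Start from the drawings. The diene `[CH2:9]=[CH:1]/[CH:8]=[CH:7]/OC` carries a methoxy group on C7, and its other end, C9, is a plain methylene. In `O=C/[CH:4]=[CH:2]/C(F)(F)F` the aldehyde group sits on C4 and the trifluoromethyl group on C2. C9-C2 forms and C7-C4 forms, so a six-membered carbocycle closes. C9-C1 drops to a single bond, C8-C7 drops to a single bond, C2-C4 drops to a single bond, and C1-C8 rises to a double bond. The reacting atoms form a ring of six at the saddle point, which is the exo one, with the aldehyde group s-cis to the C2-C4 double bond.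

The forecaster reasoned that the methoxy group pushes the diene's filled frontier orbital up. It reasoned that the aldehyde and the trifluoromethyl group pull the partner's empty orbital down, so the forecaster expected a small gap and an easy climb. The forecaster thought the exo approach would cost something on top. For the reaction energy the forecaster expected the usual payoff of trading two pi bonds for two sigma bonds, and it thought the trifluoromethyl group would take a bit away.

Convention before any energy: unless something else is named, an energy here is an electronic energy at ωB97M-V/def2-TZVP on geometries from B3LYP-D3(BJ)/def2-SVP in the gas phase, and a barrier is counted from the separated molecules. The calculation finds a barrier in electronic energy above the separated molecules at ωB97M-V/def2-TZVP//B3LYP-D3(BJ)/def2-SVP in the gas phase that comes to 12.1 kcal/mol. On the height of the saddle point, the blind forecast of 16.0 kcal/mol for the barrier in electronic energy above the separated molecules at ωB97M-V/def2-TZVP//B3LYP-D3(BJ)/def2-SVP in the gas phase came out 3.9 kcal/mol too high. The product side lies at a reaction energy of -43.5 kcal/mol in electronic energy between the separate, relaxed molecules of the two sides at ωB97M-V/def2-TZVP//B3LYP-D3(BJ)/def2-SVP in the gas phase. The blind forecast of -37.0 kcal/mol for the reaction energy in electronic energy between the separate, relaxed molecules of the two sides at ωB97M-V/def2-TZVP//B3LYP-D3(BJ)/def2-SVP in the gas phase came out 6.5 kcal/mol too high.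

Now the same saddle point in other kinds of energy. With zero-point energy I get a barrier in electronic energy with zero-point energy above the separated molecules at ωB97M-V/def2-TZVP//B3LYP-D3(BJ)/def2-SVP in the gas phase that comes to 14.0 kcal/mol. Next comes a barrier in enthalpy above the separated molecules at ωB97M-V/def2-TZVP//B3LYP-D3(BJ)/def2-SVP in the gas phase that comes to 13.2 kcal/mol. The free energy of activation is the free energy of the transition state minus that of the chosen starting point, thermal and entropy terms included. The harmonic version is a barrier in free energy (harmonic, 1 atm) above the separated molecules at ωB97M-V/def2-TZVP//B3LYP-D3(BJ)/def2-SVP in the gas phase that comes to 27.5 kcal/mol. Changing both the handling of the low modes and the standard state leaves a barrier in free energy (low modes after Grimme, 1 M) above the separated molecules at ωB97M-V/def2-TZVP//B3LYP-D3(BJ)/def2-SVP in the gas phase that comes to 26.5 kcal/mol.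

Last, the starting point of the count. Taking the complex as zero, the optimised structures give a barrier in electronic energy above the complex of the two partners at ωB97M-V/def2-TZVP//B3LYP-D3(BJ)/def2-SVP in the gas phase that comes to 13.1 kcal/mol.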